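Notes on this one, read straight off the drawing: `C[CH:8](O)[C:4](N)(ON)[OH:6]>>NO[C:4](N)=[O:6].C[CH2:8]O`. C4 in the reactant carries four single bonds: to an amino nitrogen, to the oxygen of an aminooxy group, to O6, a hydroxyl oxygen bearing H6, and to C8. Next door, C8 carries a methyl group, a hydroxyl group and one hydrogen atom of its own besides its bond to C4. The steps of one class all share one pattern of changing bonds between the same elements; in this step a carbon-hydrogen bond forms, a carbon-carbon bond breaks, a hydrogen-oxygen bond breaks and a carbon-oxygen single bond becomes a double bond; the members are steps that start from one molecule, taken from two public data sets and computed anew. The class takes in which changing bonds share an atom and leaves out all else in a structure; in size the members go up to 10 non-hydrogen atoms.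

Now the step with its labels. One open-chain molecule, `C[CH:8](O)[C:4](N)([OH:6])ON`, comes apart into two, `NO[C:4](N)=[O:6]` and `C[CH2:8]O`, and every species is drawn neutral. C8-C4 breaks, and that bond is the one link between the two fragments of the reactant. H6-O6 breaks and C8-H6 forms, which hands the hydroxyl hydrogen on C4 over to C8. C4-O6 rises to a double bond. At the saddle point the reacting atoms C8, H6, O6 and C4 form a ring of four atoms. New in the products: C4 is now a carbonyl carbon, with O6 doubly bonded to it beside the amino nitrogen and the aminooxy oxygen, and C8, in ethanol, bears H6 as its second hydrogen atom beside the methyl and hydroxyl groups.

One level throughout, B3LYP-D3(BJ)/def2-SVP, geometries and harmonic frequencies included; 298.15 K, an ideal gas at 1 atm; in this class one molecule passes through the saddle point; each barrier is taken from the minimum at the reactant end of the path. To reach a free energy of activation the electronic barrier is corrected for zero-point energy, for thermal enthalpy and, through minus the temperature times its change, for entropy. For this step the calculation gives 64.5 kcal/mol in electronic energy and 59.7 kcal/mol in free energy: its correction is -4.8 kcal/mol. Among 191 steps of this class the correction runs from -6.4 kcal/mol to -3.9 kcal/mol in four cases of five, with -5.2 kcal/mol as its median; the step told here lies inside that range. With 5.2 kcal/mol taken off, the electronic barrier met the barrier in free energy within 1.3 kcal/mol in at least four of five counted steps; the same serves for a further step of the class. Applied here the rule yields 59.3 kcal/mol, the calculation 59.7 kcal/mol; that leaves 0.4 kcal/mol, which is inside the margin.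

How often such an estimate holds was counted on some computed cases of the class; for further cases it may hold less often.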